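A forecaster looking at this step had the drawn structures, the bonds that change, the level and the medium to go on, and no number from the calculation: no energy, no distance, no bond order. The reaction as drawn is `C/[N:6]=[C:8](\C)[O:9][c:7]1ccccc1C(=O)C(F)(F)F>>C[N:6]([C:8](C)=[O:9])[c:7]1ccccc1C(=O)C(F)(F)F`. As drawn, from left to right, this step is a Chapman rearrangement.

In the reactant the ring carbon C7 is joined to O9, O9 is joined to C8, and C8 carries a methyl group and a double bond to N6, which bears the second methyl group. The six-membered ring also carries a trifluoroacetyl group on the carbon next to C7. In the product C7 is joined to N6, and C8 bears a double bond to O9. So C7-N6 forms and C7-O9 breaks in the same step, while C8-N6 drops to a single bond and O9-C8 rises to a double bond.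

From these structures the forecaster pictured a migration in one motion, with C7 as the electrophilic centre of an intramolecular substitution on the ring. It reasoned that the lone pair on N6 would push into the ring at C7 while the bond from C7 to O9 would loosen. The forecaster thought that the trifluoroacetyl group should stabilise the negative charge gathering on the ring and should lower the barrier markedly. The forecaster reasoned that the constrained position of N6 should work against this, and that the ring should have to give up part of its stabilisation. The forecaster judged the barrier from this balance of effects. At the saddle point C7 was expected to be roughly tetrahedral and nearly equidistant from N6 and O9. Both partial bonds should be stretched, with C7-O9 slightly the shorter of the two. The forecaster assumed that making and breaking would run synchronously. It concluded that the saddle point would be balanced between reactant and product bonding, and that it would be central.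

The energy of the step is the first question to put to the calculation. What follows is electronic energy at ωB97M-V/def2-TZVP on geometries from B3LYP-D3(BJ)/def2-SVP in the gas phase wherever nothing else is named, with each barrier counted from the reactant at its lowest located minimum. For the step as a whole there is a -17.7 kcal/mol reaction energy in electronic energy between the separate, relaxed molecules of the two sides at ωB97M-V/def2-TZVP//B3LYP-D3(BJ)/def2-SVP in the gas phase. The climb to the saddle point is the next quantity, and the calculation gives a barrier in electronic energy above the reactant at its lowest located minimum at ωB97M-V/def2-TZVP//B3LYP-D3(BJ)/def2-SVP in the gas phase that comes to 30.4 kcal/mol. The blind forecast of 31.0 kcal/mol for the barrier in electronic energy above the reactant at its lowest located minimum at ωB97M-V/def2-TZVP//B3LYP-D3(BJ)/def2-SVP in the gas phase was 0.6 kcal/mol too high, which counts as a hit.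

The two bonds at C7 come next. The optimised saddle point has a C7-N6 distance of 1.75 Å at the transition state, on the way to a C7-N6 distance of 1.43 Å at the product end of the path. The blind forecast of 2.02 Å for C7-N6 at the transition state was 0.27 Å too long. The departing oxygen is bound at a C7-O9 distance of 1.37 Å at the reactant end of the path, and the saddle point has a C7-O9 distance of 1.55 Å at the transition state. The forecast of 1.96 Å for C7-O9 was 0.41 Å too long.

How far each bond has come is a matter of electron count as well as distance, and the bond orders are of Wiberg's kind, in the IAO basis and the charges are IAO charges, at B3LYP-D3(BJ)/def2-SVP. The migrating carbon holds a bond order of 0.57 for C7-N6 at the transition state and a bond order of 0.74 for C7-O9. The remaining two bonds of the unit stand at a bond order of 1.20 for O9-C8 and a bond order of 1.56 for C8-N6. The nitrogen shows -0.33 e on N6 at the reactant end of the path against -0.19 e on N6 at the transition state. The oxygen shows -0.32 e on O9 at the reactant end of the path against -0.34 e on O9 at the transition state.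

In terms of progress, C7-N6 has made 56% of its change in bond order, and C7-O9 has made 27% of its change in bond order. Along the path C7-O9 lags behind C7-N6. The forecaster's guess that making and breaking would run synchronously does not hold. The two forming and breaking bonds have made 42% of their change in bond order on average at the transition state. The path has a single stage. On the look of the saddle point, the blind forecast that the transition state would be central holds: the saddle point is central.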